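Start with what hangs on the reacting atoms of `C[C:1](=[O:9])[C:3](c1ccccn1)=[C:6]=[O:7]`. C3 carries the pyridine ring and is joined to C1 and to C6. C1 is the acetyl carbon, with a methyl group and a double bond to O9. C6 is the ketene carbon, double-bonded to C3 and to O7. The other molecule, `CO[C:2]#[CH:8]`, is a small alkyne: C2 carries the methoxy group and C8 carries a hydrogen.

The ends of the chain O9, C1, C3, C6 are O9 and C6, and the alkyne brings its two carbons to those ends. Two bonds form, and there are two ways to pair the atoms. On the substituted carbon at ketene carbon path, C2 goes to C6 and C8 goes to O9. The new bonds are C6-C2 and O9-C8, and the product is `CO[c:2]1[cH:8][o:9][c:1](C)[c:3](-c2ccccn2)[c:6]1=[O:7]`. On the substituted carbon at acyl oxygen path the pairing is reversed. The new bonds are C6-C8 and O9-C2, and the product is `CO[c:2]1[cH:8][c:6](=[O:7])[c:3](-c2ccccn2)[c:1](C)[o:9]1`. In both, C1-C3 rises to a double bond, while O9-C1 and C3-C6 each drop to a single bond and C2-C8 drops from a triple to a double bond.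

The forecaster reasoned that the methoxy oxygen would donate its lone pair into the triple bond. It expected electron density to pile up on C8 and C2 to be the electron-poor end. The forecaster judged that C6 would be the strongly electrophilic end of the other molecule and that O9 would be its nucleophilic end. The natural match should then be C8 onto C6, with O9 closing onto C2. The forecaster expected that the substituted carbon at acyl oxygen path would have the lower barrier. The reversed pairing would mismatch both new bonds, and the forecaster judged that a definite gap would separate the two barriers.

The level is ωB97M-V/def2-TZVP//B3LYP-D3(BJ)/def2-SVP in the gas phase and the energies are given in electronic energy, unless something else is named; a barrier is counted from the separated molecules. On the two barriers, the blind forecast that the substituted carbon at acyl oxygen path would have the lower barrier holds: the barrier in electronic energy above the separated molecules at ωB97M-V/def2-TZVP//B3LYP-D3(BJ)/def2-SVP in the gas phase on the substituted carbon at ketene carbon path, 28.4 kcal/mol, is higher than that on the substituted carbon at acyl oxygen path, 14.1 kcal/mol. For the size of the difference, the blind forecast of 6.0 kcal/mol for the gap by which the substituted carbon at acyl oxygen path would lie below the other, both barriers taken in electronic energy above the separated molecules at ωB97M-V/def2-TZVP//B3LYP-D3(BJ)/def2-SVP in the gas phase, came out 8.3 kcal/mol too small.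

Now to the structures behind those barriers. Bond orders are Wiberg bond orders in the IAO basis, at B3LYP-D3(BJ)/def2-SVP. In the calculation, the forming bonds measure 2.21 Å for O9-C8 and 2.00 Å for C6-C2 at the transition state of the substituted carbon at ketene carbon path. C6-C2 has made 35% of its change in bond order, and O9-C8 has made 18% of its change in bond order. At the transition state of the substituted carbon at ketene carbon path, O9-C8 is less advanced than C6-C2.

Turning to the substituted carbon at acyl oxygen path, the optimised structure has 2.63 Å for O9-C2 and 2.12 Å for C6-C8 at the transition state of the substituted carbon at acyl oxygen path. C6-C8 has made 27% of its change in bond order, while O9-C2 has made 2% of its change in bond order. C6-C8 is further along than O9-C2 at the transition state of the substituted carbon at acyl oxygen path. As for where each saddle point sits along its reaction, the transition state is early in both paths.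

Between the two paths, the barrier in electronic energy above the separated molecules at ωB97M-V/def2-TZVP//B3LYP-D3(BJ)/def2-SVP in the gas phase of the substituted carbon at acyl oxygen path lies 14.3 kcal/mol below that of the substituted carbon at ketene carbon path. The substituted carbon at acyl oxygen path is favoured over the substituted carbon at ketene carbon path, of the paths computed.

The two products place the methoxy group differently. In `CO[c:2]1[cH:8][o:9][c:1](C)[c:3](-c2ccccn2)[c:6]1=[O:7]` the methoxy-bearing carbon C2 is bonded to C6, and in `CO[c:2]1[cH:8][c:6](=[O:7])[c:3](-c2ccccn2)[c:1](C)[o:9]1` it is bonded to O9. On the energy of these two products, the reaction energy in electronic energy between the separate, relaxed molecules of the two sides at ωB97M-V/def2-TZVP//B3LYP-D3(BJ)/def2-SVP in the gas phase on the substituted carbon at acyl oxygen path, -69.7 kcal/mol, is lower than that on the substituted carbon at ketene carbon path, -58.5 kcal/mol. For the method used to find the geometries, the barrier in electronic energy above the separated molecules at B3LYP-D3(BJ)/def2-SVP in the gas phase on the substituted carbon at acyl oxygen path, 8.5 kcal/mol, is lower than that on the substituted carbon at ketene carbon path, 21.9 kcal/mol.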